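The forecaster could see two drawn reactants, two drawn products and the list of bonds that change; it could see no energy, no length and no geometry of the saddle point. The reactants are `O[CH:8]=[O:3]` and `C[C:5](C)([C:6]#N)[CH3:1]`, the products `C[C:5](C)=[CH2:1]` and `N#[C:6][CH:8](O)[OH:3]`. Read off these drawings, the cyano carbon C6 is bonded to the quaternary carbon C5 in the reactant and to C8 in the product. H1 sits on the methyl carbon C1 in the reactant and on O3 in the product. Two bonds form, C6-C8 and H1-O3, and two bonds break, C5-C6 and C1-H1. C5-C1 rises to a double bond, and C8-O3 drops to a single bond. The reacting atoms C1, H1, O3, C8, C6 and C5 make up a ring of six atoms at the transition state.

From this the forecaster reasoned toward a barrier. It reasoned that handing over a cyano group through its carbon atom without a catalyst would be very demanding, since C6 would have to be bound partly to C5 and partly to C8. The forecaster thought that the tertiary centre C5 could help somewhat by carrying cationic character. Its guessed barrier was the kind it judged typical for forced exchanges of several bonds between closed-shell molecules. On the energy balance, the forecaster argued that addition to the carbonyl group of an acid would be unfavourable, so it expected products clearly above reactants. The forecaster inferred that the transition state should then lie toward the product side, and it guessed late. The forecaster concluded that the hydrogen transfer should stand near its midpoint or a little beyond, with C1-H1 stretched accordingly. It expected the forming C6-C8 bond to be fairly advanced.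

The RGD1 data set gives the saddle point and the energies: electronic energies at B3LYP-D3/TZVP in the gas phase, each side as the set optimised it, each molecule on its own. Ours, on the set's geometries, are the bond orders (Wiberg, IAO basis) and the IAO charges, at B3LYP-D3(BJ)/def2-SVP. The set assigned the saddle point to this reaction with a trained classifier, and it reports no path followed from it at a DFT level.

The geometry comes before the energies. For the new carbon-carbon contact the optimised saddle point has a C6-C8 distance of 2.08 Å at the transition state; the forecast of 1.95 Å for C6-C8 was 0.13 Å too short, which counts as a hit. The bond from the methyl carbon to the migrating hydrogen shows a C1-H1 distance of 1.22 Å. On this bond, the forecast of 1.40 Å for C1-H1 was 0.18 Å too long. The other two changing bonds complete the ring, with a C5-C6 distance of 2.56 Å and an H1-O3 distance of 1.41 Å.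

The bond orders describe the same picture in another measure. Among the breaking bonds, the bond order of C5-C6 at the transition state, 0.17, is smaller than that of C1-H1, 0.57. Expressed as shares of each bond's change, C5-C6 stands at 83% of its change in bond order at the transition state, and C1-H1 stands at 40% of its change in bond order. For the forming bonds, C6-C8 stands at 42% of its change in bond order, and H1-O3 stands at 32% of its change in bond order. The four forming and breaking bonds have made 49% of their change in bond order on average. As to where the saddle point stands between the two sides: the blind forecast that the transition state would be late does not hold: the transition state is central.

The energies remain. The data set gives a reaction energy that comes to 32.8 kcal/mol. For the back reaction it has a reverse barrier of 37.3 kcal/mol above the separate products. In the forward direction the calculation yields a barrier above the separate reactants that comes to 70.1 kcal/mol, and the blind forecast of 85.0 kcal/mol for the barrier was 14.9 kcal/mol too high.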